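`O=[S:6]1(=O)[CH2:1][C:3](F)=[CH:2][C@H:4]1c1ccccc1`

C1-S6 breaks and C4-S6 breaks in the step we have on the board, `O=[S:6]1(=O)[CH2:1][C:3](F)=[CH:2][C@H:4]1c1ccccc1>>O=[S:6]=O.F[C:3](=[CH2:1])/[CH:2]=[CH:4]\c1ccccc1`. Let us read the drawing slowly. The ring as drawn has five atoms: S6, C1, C3, C2 and C4. S6 carries two oxygens and is bonded to the methylene carbon C1 and to C4, which bears the phenyl group. C3 bears the fluorine, and the double bond of the ring joins C3 and C2. On the right-hand side of the arrow, S6 stands apart with its two oxygens, and the four carbons form an open chain. C1-C3 rises to a double bond, C2-C4 rises to a double bond, and C3-C2 drops to a single bond. The step drawn here, read from left to right, is a cheletropic loss of sulfur dioxide from a 3-sulfolene to a diene.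

The saddle point and the minima on both sides are optimised at B3LYP-D3(BJ)/def2-SVP, and every other level on our list is a single point on those geometries. That leaves us with plain questions. How high does the saddle point stand above the reactant at each level? Where do the separated products stand? And how far apart do the numbers lie from one level to the next?

Before any number goes on the board, we agree that what follows is electronic energy at B3LYP-D3(BJ)/def2-SVP in the gas phase wherever nothing else is named, with each barrier counted from the reactant at its lowest located minimum. For the structures as optimised, the calculation gives a barrier in electronic energy above the reactant at its lowest located minimum at B3LYP-D3(BJ)/def2-SVP in the gas phase that comes to 17.7 kcal/mol. The next level on the list is a single point, and it returns a barrier in electronic energy above the reactant at its lowest located minimum at B3LYP-D3(BJ)/6-31G(d)//B3LYP-D3(BJ)/def2-SVP in the gas phase that comes to 19.8 kcal/mol. We write the third level beside them, with a barrier in electronic energy above the reactant at its lowest located minimum at ωB97X-D/6-311+G(d,p)//B3LYP-D3(BJ)/def2-SVP in the gas phase that comes to 27.9 kcal/mol. The fourth column holds a barrier in electronic energy above the reactant at its lowest located minimum at ωB97X-D/def2-TZVP//B3LYP-D3(BJ)/def2-SVP in the gas phase that comes to 32.2 kcal/mol.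

Now the right-hand side of the arrow, with sulfur dioxide and the diene as separate molecules. We start again from the level of the optimisation, with a reaction energy of 5.5 kcal/mol in electronic energy between the separate, relaxed molecules of the two sides at B3LYP-D3(BJ)/def2-SVP in the gas phase. The next entry is a reaction energy of 8.6 kcal/mol in electronic energy between the separate, relaxed molecules of the two sides at B3LYP-D3(BJ)/6-31G(d)//B3LYP-D3(BJ)/def2-SVP in the gas phase. Then comes a reaction energy of 10.9 kcal/mol in electronic energy between the separate, relaxed molecules of the two sides at ωB97X-D/6-311+G(d,p)//B3LYP-D3(BJ)/def2-SVP in the gas phase. In the last row we have a reaction energy of 15.3 kcal/mol in electronic energy between the separate, relaxed molecules of the two sides at ωB97X-D/def2-TZVP//B3LYP-D3(BJ)/def2-SVP in the gas phase.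

Now we take each single-point level against the level of the optimisation, in the order we have kept so far. On the first line we write that in electronic energy in the gas phase, the change from B3LYP-D3(BJ)/def2-SVP to B3LYP-D3(BJ)/6-31G(d)//B3LYP-D3(BJ)/def2-SVP raises the barrier, counted from the reactant at its lowest located minimum, by 2.1 kcal/mol. On the second line we write that in electronic energy in the gas phase, the change from B3LYP-D3(BJ)/def2-SVP to ωB97X-D/6-311+G(d,p)//B3LYP-D3(BJ)/def2-SVP raises the barrier, counted from the reactant at its lowest located minimum, by 10.2 kcal/mol. And on the third line we write that in electronic energy in the gas phase, the change from B3LYP-D3(BJ)/def2-SVP to ωB97X-D/def2-TZVP//B3LYP-D3(BJ)/def2-SVP raises the barrier, counted from the reactant at its lowest located minimum, by 14.5 kcal/mol.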